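Take the reaction as drawn, `C[C@H:3]([CH:2]=[CH2:4])[CH2:6][C:7](c1ccccc1)=[CH2:5]>>C/[CH:3]=[CH:2]/[CH2:4][CH2:5][C:7](c1ccccc1)=[CH2:6]`, and start with what hangs on the carbons that take part. C3 is the branch point of the reactant: it carries a methyl group, one hydrogen, the vinyl group made of C2 and C4, and the methylene carbon C6. C6 is joined in turn to C7, and C7 carries the phenyl ring and a double bond out to the methylene end C5. So the chain reads C4, C2, C3, C6, C7, C5: six carbons, a double bond at each end and three single bonds between them, with C3-C6 as the middle one. Of the six, C3 and C7 are the two that carry a group other than hydrogen. A chemist at the bench reads that layout as a Cope rearrangement.

Now walk along the chain. The two methylene ends meet: C4-C5 forms, a new bond between two carbons that carry hydrogens alone. C3-C6 breaks, and that cuts the methyl-bearing carbon away from the methylene beside the phenyl carbon. C2-C3 rises to a double bond, and C6-C7 rises to a double bond. C4-C2 drops to a single bond, and C7-C5 drops to a single bond.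

The product side reads plainly. The methyl group now stands on a trans double bond at C3, and the stereocentre that C3 was in the reactant is gone. C7 has the phenyl ring and a double bond again, this time out to C6, which has become the methylene end. C4 and C5 are two neighbouring methylene groups in the chain that links the two double bonds. Reactant and product are isomers: no atom is gained or lost.

At the saddle point the reacting atoms form a ring of six atoms, a chair. How high is the pass over that chair?

Energies are electronic, at B3LYP-D3(BJ)/def2-SVP; the barrier is counted from the minimum at the reactant end of the path; each number in a solvent rests on single points at the gas-phase geometries and is set against the gas phase; 0.5 kcal/mol or less counts as about the same.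

The calculation finds a barrier of 29.8 kcal/mol in the gas phase for this chair.

For acetonitrile, the conductor-like model lowers the barrier by 0.2 kcal/mol; SMD lowers it by 1.4 kcal/mol: the first counts as about the same as in the gas phase.

For toluene, the conductor-like model lowers the barrier by 0.1 kcal/mol; SMD lowers it by 1.4 kcal/mol: the first counts as about the same as in the gas phase.

C3 keeps its methyl group and C7 its phenyl ring across the whole step.

Acetonitrile and toluene leave the barrier about where the other does, 0.1 kcal/mol apart, both in the conductor-like model.

The charges are IAO charges.

The labelled atoms are the six chain carbons C2 to C7 as drawn: C3-C6 breaks, C4-C5 forms, C2-C3 and C6-C7 each rise to a double bond, and C4-C2 and C7-C5 each drop to a single bond.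

The labelled atoms bear about as much charge, whatever its sign, at the transition state as at the reactant end of the path.

Take 100 steps computed alike whose labelled atoms bear about as much charge, signs aside, at the transition state: acetonitrile in the conductor-like model lowers the barrier in 51 of them, leaves it about the same in 33 and raises it in 16; this step is among the 33 with about the same barrier; in SMD acetonitrile lowers this step's barrier.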